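`C[N:2]=[N+:5]=[N-:6].C[C:9]#[C:7]c1cccnc1>>C[n:2]1[n:5][n:6][c:9](C)[c:7]1-c1cccnc1`

`C=C[N:2]=[N+:5]=[N-:6].C[C:9]#[C:7]c1cccnc1>>C=C[n:2]1[n:5][n:6][c:9](C)[c:7]1-c1cccnc1`

The pair shown is made of two reactions of a single class: from left to right as drawn, a 1,3-dipolar cycloaddition of an azide to an alkyne each time.

The single change between the two reactions is the group on N2: a methyl group in the methyl member, a vinyl group in the vinyl member. In each member the left-hand side holds two molecules: an organic azide, with the chain N2, N5, N6, and an alkyne, whose triple bond C7-C9 carries the pyridine ring on C7 and a methyl group on C9. The right-hand side holds one molecule, a triazole whose five-membered ring runs N2, N5, N6, C9, C7. Two bonds are new on the right-hand side: N2-C7 and N6-C9. No pair of atoms bonded on the left-hand side is separated on the right-hand side; what is gone is the drawn triple bond between C7 and C9 and the cumulated double bonds of the azide chain, with their formal charges on N5 and N6. N2 is one of the atoms that receive a new bond, so the changed group sits directly on an atom whose bonds change: at the end of the azide chain on the left-hand side, and on a ring nitrogen next to C7 on the right-hand side.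

Lower means more negative or less positive, and a lower member is named only where the two differ by more than 1.0 kcal/mol; the four reaction energies are electronic energies, computed for the gas phase; both reaction energies are defined alike: the difference between the separate, relaxed molecules of the two sides, with the left-hand side subtracted; structures are not part of the comparison: reactants and products are those optimised at B3LYP-D3(BJ)/def2-SVP for both levels.

The reaction energies at B3LYP-D3(BJ)/def2-SVP are -71.6 kcal/mol (the methyl member) and -67.8 kcal/mol (the vinyl member), so that the methyl member lies 3.8 kcal/mol lower.

At ωB97M-V/def2-TZVP the methyl member shows a reaction energy of -72.9 kcal/mol, the vinyl member one of -69.3 kcal/mol; the methyl member's reaction energy is the lower of the two, by 3.6 kcal/mol.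

On paper, the vinyl member's reaction forwards and the methyl member's backwards add up to an exchange, whose energy is the vinyl member's reaction energy less the methyl member's.

The methyl member's reaction energy shifts by -1.3 kcal/mol between B3LYP-D3(BJ)/def2-SVP and ωB97M-V/def2-TZVP; the vinyl member's shifts by -1.5 kcal/mol; with its sign, the difference is +3.8 kcal/mol before and +3.6 kcal/mol after the change, 0.2 kcal/mol apart.

From 327 reactions of this class 420 pairs were formed and counted: a pair's difference changes by a median of 0.4 kcal/mol, against 0.6 kcal/mol for a reaction energy alone, both as sizes; in eight pairs out of ten the change is 0.8 kcal/mol or less; a lower member can be named at B3LYP-D3(BJ)/def2-SVP in 264 pairs: at ωB97M-V/def2-TZVP the same member is lower in 237, the other in none, and the call is too close in 27; that count includes this pair.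

Looking ahead to the next pair of this class, take the difference at ωB97M-V/def2-TZVP to be its value at B3LYP-D3(BJ)/def2-SVP: within 0.8 kcal/mol of that value eight times out of ten; the lower member stays the lower in 237 of 264 pairs that can be ranked; one reaction energy alone shifts by 0.6 kcal/mol in the median, more than the 0.4 kcal/mol of a difference but short of double; the counts compare one setting with the other and give no verdict on either level.

The rule, applied to this pair, misses by 0.2 kcal/mol, within the 0.8 kcal/mol allowed; the ranking is the same both times: the methyl member lies lower at B3LYP-D3(BJ)/def2-SVP and at ωB97M-V/def2-TZVP.

How often such an estimate holds was counted on some computed cases of the class; for further cases it may hold less often.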